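`c1ccc([C:10]2=[CH:1][C:5](=[O:2])[C:7](=[O:9])[O:3]2)cc1>>c1ccc([C:10]([CH:1]=[C:5]=[O:2])=[O:3])cc1.[C-:7]#[O+:9]`

`FC(F)[C:10]1=[CH:1][C:5](=[O:2])[C:7](=[O:9])[O:3]1>>FC(F)[C:10]([CH:1]=[C:5]=[O:2])=[O:3].[C-:7]#[O+:9]`

Taken from left to right as drawn, the one reaction is a loss of carbon monoxide from a furan-2,3-dione to an alpha-oxoketene and so is the other.

The single change between the two structures is the group on C10: the phenyl member carries a phenyl group there, the difluoromethyl member a difluoromethyl group. On the left-hand side of each reaction stands one molecule, a five-membered ring of O3, C7, C5, C1 and C10, with O9 on C7 and O2 on C5. On the right-hand side stand two molecules: the alpha-oxoketene, an open chain running from O3 through C10 and C1 to C5 and O2, and carbon monoxide, made up of C7 and O9. In both members O3-C7 and C7-C5 break, and the ring is gone. No bond on the right-hand side joins atoms that are unbonded on the left-hand side. O3-C10 rises to a double bond, C5-C1 rises to a double bond, C1-C10 drops to a single bond, and C7-O9 rises to a triple bond. The changed group therefore sits on an atom whose bonds change. On the left-hand side, C10 stands two bonds from C7 and two bonds from C5. On the right-hand side, C10 is the carbonyl carbon of the alpha-oxoketene and bears the group beside O3 and C1.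

Two reaction energies within 1.0 kcal/mol of each other are too close to call; otherwise the more negative one is named as the lower; a reaction energy is, for both members, the difference between the separate, relaxed molecules of the two sides, left-hand side subtracted from right-hand side; the structures of reactants and products were optimised once, at B3LYP-D3(BJ)/def2-SVP, and their harmonic frequencies come from that level too; the level B3LYP-D3(BJ)/def2-SVP and the gas phase are common to the four reaction energies; the zero-point-corrected energy of a molecule is its electronic energy together with what its harmonic vibrations hold at absolute zero.

The phenyl member has a reaction energy of 22.5 kcal/mol in electronic energy, the difluoromethyl member one of 16.5 kcal/mol: a difference of 6.0 kcal/mol, and the difluoromethyl member lies lower.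

In the zero-point-corrected energy the phenyl member shows a reaction energy of 18.1 kcal/mol, the difluoromethyl member one of 12.1 kcal/mol: the difluoromethyl member is lower in reaction energy by 6.0 kcal/mol.

On paper, the difluoromethyl member's reaction forwards and the phenyl member's backwards add up to an exchange, whose energy is the difluoromethyl member's reaction energy less the phenyl member's.

From electronic energy to the zero-point-corrected energy, -4.4 kcal/mol is the shift of the phenyl member's reaction energy and -4.4 kcal/mol that of the difluoromethyl member's: the difference stays at -6.0 kcal/mol, the same to the tenth.

In this class, where 341 pairs of 235 reactions are counted, by size, reaction energies shift by 4.3 kcal/mol in the median and differences change by 0.1 kcal/mol; eight in ten differences change by no more than 0.2 kcal/mol; 196 pairs can be ranked in electronic energy, and in the zero-point-corrected energy the ranking is unchanged in 193, reversed in none and lost, as too close, in 3; this pair is part of that count.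

For a pair of the class that was not counted, the difference in the zero-point-corrected energy can be put equal to the one in electronic energy, a rule that is off by 0.2 kcal/mol or less eight times out of ten; the lower member stays the lower in 193 of 196 pairs that can be ranked; one reaction energy alone shifts by 4.3 kcal/mol in the median, at least double the 0.1 kcal/mol of a difference; agreement between the two settings is counted; the accuracy of the harmonic treatment is a separate matter.

The rule holds exactly here: the difference is the same to the tenth at both settings; in electronic energy as in the zero-point-corrected energy, the lower reaction energy belongs to the difluoromethyl member.

How often such an estimate holds was counted on some computed cases of the class; for further cases it may hold less often.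

With the geometries unchanged, a better level, ωB97M-V/def2-TZVP, gives electronic reaction energies of +14.5 kcal/mol for the phenyl member and +9.9 kcal/mol for the difluoromethyl member.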